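Follow the step `CCO[C:3]1=[C:9](C(=O)OC)[CH2:1][S:5](=O)(=O)[CH2:6]1>>CCO[C:3]([C:9](C(=O)OC)=[CH2:1])=[CH2:6].O=[S:5]=O` along its path: which bonds change, where does the transition state lie, and how high is the barrier?

The ring of the reactant has five atoms, one of them sulfur. C3 carries the ethoxy group and is joined by the ring double bond to C9, which carries the ester group. C1 and C6 are methylene carbons: C1 links C9 to S5, and C6 links C3 to S5. S5 carries two oxygens, and it leaves with them as sulfur dioxide. C1-S5 and C6-S5 break. C9-C3 drops to a single bond, while C1-C9 and C3-C6 each rise to a double bond. As drawn, from left to right, this step is a cheletropic loss of sulfur dioxide from a 3-sulfolene to a diene.

From these structures the forecaster reasoned that one transition state would carry the whole change, with no intermediate on the way. It expected the stabilised diene to trim the barrier somewhat. It also thought that two strong carbon-sulfur bonds stretching at once should keep the step from being easy. The forecaster argued that C6-S5 should stretch first and C1-S5 should follow. It reasoned that the ethoxy group on C3 would stabilise a loss of electron density at C6, and that the ester group on C9 would absorb a gain there; the first premise is probably mistaken, since the ethoxy group would sit on the middle carbon of the resulting allyl unit, where it cannot share the positive charge by resonance. The forecaster judged that the transition state would be central, since the product diene should be well stabilised yet breaking the bonds should still cost energy.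

Now to the path, where the level is B3LYP-D3(BJ)/def2-SVP in the gas phase and the energies are given in electronic energy, unless something else is named; a barrier is counted from the minimum at the reactant end of the path. By bond order is meant the Wiberg bond order in the IAO basis. The bonds to watch are C1-S5 and C6-S5. 2% into the stretch of the path in which the bonds change, the electronic energy at B3LYP-D3(BJ)/def2-SVP in the gas phase stands at 5.4 kcal/mol above the minimum at the reactant end of the path; C1-S5 is 1.90 Å long (bond order 0.70), C6-S5 is 1.85 Å long (0.71).

Where does the transition state lie? The transition state lies at 50% of the stretch of the path in which the bonds change. The blind forecast that the transition state would be central holds: judged by how far the bond changes have come at the transition state, 50% on average (under 40% early, over 60% late), the transition state is central; the per cent of the stretch says where it lies on the way, which is another measure.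

How high does the path climb? The calculation gives a 33.4 kcal/mol barrier in electronic energy above the minimum at the reactant end of the path at ωB97M-V/def2-TZVP//B3LYP-D3(BJ)/def2-SVP in the gas phase. The path itself carries a 19.3 kcal/mol barrier in electronic energy above the minimum at the reactant end of the path at B3LYP-D3(BJ)/def2-SVP in the gas phase. The blind forecast of 32.0 kcal/mol for the barrier in electronic energy above the minimum at the reactant end of the path at B3LYP-D3(BJ)/def2-SVP in the gas phase came out 12.7 kcal/mol too high. For the shape of the profile, the blind forecast that the path would run in one stage holds: the path has a single stage.

Which of the two carbon-sulfur bonds has moved further at the transition state? C1-S5 is further along than C6-S5 at the transition state. On the sequence, the blind forecast that C6-S5 would change before C1-S5 along the path has the numbers leaning against it: they put C1-S5 ahead, though not by enough on every measure for a firm call.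

Beyond the transition state, the bonds to read are again C1-S5 and C6-S5. 98% into the stretch of the path in which the bonds change, the electronic energy at B3LYP-D3(BJ)/def2-SVP in the gas phase stands at 9.4 kcal/mol above the minimum at the reactant end of the path; C1-S5 is 2.95 Å long (bond order 0.03), C6-S5 is 2.62 Å long (0.14). At 98% of that stretch the path is not yet at its end: the energy there lies 9.4 kcal/mol above the minimum at the product end of the path. Between the two ends the calculation finds a reaction energy in electronic energy between the minima at the two ends of the path at B3LYP-D3(BJ)/def2-SVP in the gas phase that comes to 0.0 kcal/mol. This step's reaction energy is better taken from ωB97M-V/def2-TZVP, which on the same geometries gives +13.0 kcal/mol.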